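`Cl[C:2]#[N+:6][O-:3].C=CCOC(=O)[CH:7]=[CH2:9]`

Five atoms carry the whole change: C2, N6 and O3 of `Cl[C:2]#[N+:6][O-:3]` and the two alkene carbons C7 and C9 of `C=CCOC(=O)[CH:7]=[CH2:9]`. At the saddle point these reacting atoms form a ring of five atoms, with the ester carbonyl group s-cis to the reacting C7-C9 double bond. In the first molecule the chlorine sits on C2, which is drawn with a triple bond to N6, and N6 holds the oxide oxygen O3. In the second molecule C7 bears the ester group and C9 is the methylene end; the allyl alkene on the other side of the ester takes no part. The new bonds are C2-C9 and O3-C7. The bond C2-N6 drops to a double bond and C9-C7 drops to a single bond. The product `C=CCOC(=O)[C@H:7]1[O:3][N:6]=[C:2](Cl)[CH2:9]1` has the oxygen on the carbon that carries the ester, and the carbon with the chlorine next to the methylene group.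

The saddle point and the minima on both sides were optimised at B3LYP-D3(BJ)/def2-SVP in the gas phase; every other level enters as a single point on those structures. How high is the barrier at the geometry's own level? What do the other two levels give for it, and for the reaction energy? For the energies, barriers are counted from the separated molecules; unless something else is named they are given in electronic energy, in the gas phase, at B3LYP-D3(BJ)/def2-SVP.

As for the height, with the saddle point and the minima on both sides kept as optimised at B3LYP-D3(BJ)/def2-SVP, the barrier in electronic energy above the separated molecules in the gas phase comes to 0.5 kcal/mol at B3LYP-D3(BJ)/def2-SVP, 1.3 kcal/mol at PBE0-D3(BJ)/def2-SVP and 7.8 kcal/mol at ωB97X-D/def2-TZVP.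

The reaction energies are taken in the same order of levels. The geometry's own level yields a -51.8 kcal/mol reaction energy in electronic energy between the separate, relaxed molecules of the two sides at B3LYP-D3(BJ)/def2-SVP in the gas phase. Next stands a -58.3 kcal/mol reaction energy in electronic energy between the separate, relaxed molecules of the two sides at PBE0-D3(BJ)/def2-SVP//B3LYP-D3(BJ)/def2-SVP in the gas phase. The third value is a -53.7 kcal/mol reaction energy in electronic energy between the separate, relaxed molecules of the two sides at ωB97X-D/def2-TZVP//B3LYP-D3(BJ)/def2-SVP in the gas phase.

What remains is the shift of the barrier against the geometry's own level. For the one single point, going from B3LYP-D3(BJ)/def2-SVP to PBE0-D3(BJ)/def2-SVP//B3LYP-D3(BJ)/def2-SVP, in electronic energy in the gas phase, moves the barrier, counted from the separated molecules, by 0.8 kcal/mol, which counts as about the same. For the other, going from B3LYP-D3(BJ)/def2-SVP to ωB97X-D/def2-TZVP//B3LYP-D3(BJ)/def2-SVP, in electronic energy in the gas phase, raises the barrier, counted from the separated molecules, by 7.3 kcal/mol.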